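`CC(=O)[CH:7]=[N+:6]=[N-:1].C[C:5](CO)=[CH2:8]`

Let us draw the ring of five reacting atoms at the saddle point: N1, N6 and C7 from one molecule, C8 and C5 from the other. The three-atom piece belongs to `CC(=O)[CH:7]=[N+:6]=[N-:1]`, where C7 carries the acetyl group and a hydrogen, N6 bears the formal positive charge and N1 the formal negative one. The two-atom piece is the double bond of `C[C:5](CO)=[CH2:8]`, in which C5 carries a methyl group and a hydroxymethyl group while C8 is the bare methylene end.

Now we connect the ends. C7-C8 forms, and N1-C5 forms, and with these two new bonds the product `CC(=O)[C@H:7]1[N:6]=[N:1][C@:5](C)(CO)[CH2:8]1` is closed. Inside the fragments the drawing changes as well. C7-N6 drops to a single bond, and C8-C5 drops to a single bond. In the product the nitrogen-nitrogen double bond lies between N6 and N1, both formal charges are gone, and C7 and C5 are stereocentres. The calculation labels the acetyl carbonyl group s-trans to the reacting C7-N6 double bond at the saddle point.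

Before any energy goes on the board we fix our convention: the level is B3LYP-D3(BJ)/def2-SVP in the gas phase and the energies are given in electronic energy, unless something else is named; a barrier is counted from the separated molecules. The saddle point and the minima on both sides were optimised there, and each of the other levels is a single point on those structures.

What we want to know is this: how high is the barrier of this one step, and how does the number differ when the energy is evaluated at another level? We take the four other levels in turn and write the shifts down ahead of the barriers.

We begin with the same basis set and the plain parent: going from B3LYP-D3(BJ)/def2-SVP to B3LYP/def2-SVP//B3LYP-D3(BJ)/def2-SVP, in electronic energy in the gas phase, raises the barrier, counted from the separated molecules, by 8.3 kcal/mol. Next we keep the home method and exchange the basis set: going from B3LYP-D3(BJ)/def2-SVP to B3LYP-D3(BJ)/6-31G(d)//B3LYP-D3(BJ)/def2-SVP, in electronic energy in the gas phase, lowers the barrier, counted from the separated molecules, by 1.7 kcal/mol. Staying with that second basis set, we find that going from B3LYP-D3(BJ)/def2-SVP to M06-2X/6-31G(d)//B3LYP-D3(BJ)/def2-SVP, in electronic energy in the gas phase, raises the barrier, counted from the separated molecules, by 1.5 kcal/mol. Back on the home basis set, for the fourth level, going from B3LYP-D3(BJ)/def2-SVP to ωB97X-D/def2-SVP//B3LYP-D3(BJ)/def2-SVP, in electronic energy in the gas phase, raises the barrier, counted from the separated molecules, by 3.0 kcal/mol.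

With the shifts written down, we can put the barriers themselves beside them, in the same order. As the calculation has it, with the saddle point and the minima on both sides kept as optimised at B3LYP-D3(BJ)/def2-SVP, the barrier in electronic energy above the separated molecules in the gas phase comes to 15.5 kcal/mol at B3LYP-D3(BJ)/def2-SVP, 23.8 kcal/mol at B3LYP/def2-SVP, 13.8 kcal/mol at B3LYP-D3(BJ)/6-31G(d), 17.0 kcal/mol at M06-2X/6-31G(d) and 18.5 kcal/mol at ωB97X-D/def2-SVP.

And what of the energy of the closed product against the two separate reactants? At the geometry's own level we write a reaction energy in electronic energy between the separate, relaxed molecules of the two sides at B3LYP-D3(BJ)/def2-SVP in the gas phase that comes to -30.7 kcal/mol. The second entry in the column is a reaction energy in electronic energy between the separate, relaxed molecules of the two sides at B3LYP/def2-SVP//B3LYP-D3(BJ)/def2-SVP in the gas phase that comes to -23.2 kcal/mol. Third comes a reaction energy in electronic energy between the separate, relaxed molecules of the two sides at B3LYP-D3(BJ)/6-31G(d)//B3LYP-D3(BJ)/def2-SVP in the gas phase that comes to -33.7 kcal/mol. Below it we note a reaction energy in electronic energy between the separate, relaxed molecules of the two sides at M06-2X/6-31G(d)//B3LYP-D3(BJ)/def2-SVP in the gas phase that comes to -40.1 kcal/mol. The column closes with a reaction energy in electronic energy between the separate, relaxed molecules of the two sides at ωB97X-D/def2-SVP//B3LYP-D3(BJ)/def2-SVP in the gas phase that comes to -38.5 kcal/mol.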